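The groups to read off `O=[C:5]1[CH:9]=[C:3](C(F)(F)F)[C@H:2]1c1ccncc1>>O=[C:5]=[CH:9]/[C:3](C(F)(F)F)=[CH:2]\c1ccncc1` are a pyridine ring on C2, joined through the ring carbon opposite its nitrogen, and a trifluoromethyl group on C3, the neighbouring carbon. The step drawn here, read from left to right, is an electrocyclic ring opening of a cyclobutenone to a vinylketene.

The left-hand molecule is a ring of four carbons, taken in turn as C5, C9, C3 and C2. C5 is a ketone carbon inside that ring, and the ring holds one carbon-carbon double bond, between C9 and C3. C2 is the ring's saturated carbon, drawn with one hydrogen and as a stereocentre. Here the pyridine ring sits on a saturated carbon and the trifluoromethyl group on a double-bond carbon.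

The right-hand molecule is an isomer of the left-hand one, with the same atoms on each side. Its four carbons form an open chain, and the oxygen, C5 and C9 make up the ketene end of that chain. C5-C2, the ring bond between the ketone carbon and the carbon that bears the pyridine ring, breaks, and no new bond joins two atoms that were apart. C5-C9 rises to a double bond, which leaves C5 with two neighbours, the oxygen and C9. C3-C2 rises to a double bond, and C9-C3 drops to a single bond. C2 is no stereocentre on the right-hand side, and the pyridine ring and the trifluoromethyl group now stand at the two ends of one double bond.

The two reaction energies told here are taken between the reactant and the product, each at its lowest located minimum, as the product side's energy less the reactant side's; everything here is at B3LYP-D3(BJ)/def2-SVP in the gas phase, the geometries and harmonic frequencies too; throughout this class one molecule becomes another; 298.15 K, every species an ideal gas at 1 atm. This step has an electronic reaction energy of -8.3 kcal/mol; in free energy it stands at -9.0 kcal/mol: a correction of -0.7 kcal/mol. -0.3 kcal/mol is the entropy term by itself: with the count of molecules unchanged, translation carries over and rotation nearly so; zero-point energy and thermal enthalpy make up the other -0.4 kcal/mol of the correction. Leaving the class aside and counting all 14,077 computed steps in which one molecule becomes another, none larger than 26 non-hydrogen atoms, the correction has a median of 0.0 kcal/mol, and four in five lie between -1.7 kcal/mol and +2.8 kcal/mol; a step of an unknown class can go by its electronic reaction energy alone, give or take 2.8 kcal/mol. Set apart as this class, 919 counted steps show a median correction of -1.8 kcal/mol, with -2.7 kcal/mol to -0.9 kcal/mol for four in five; this step's own correction lies over that range. To estimate the reaction energy in free energy of a further step of this class, take 1.8 kcal/mol off its electronic reaction energy and allow 0.9 kcal/mol (how far that range reaches from its median); such a margin covers the correction alone and says nothing of how accurate either reaction energy is. Worked on this step, the rule by the count of molecules keeps -8.3 kcal/mol; computed: -9.0 kcal/mol; 0.7 kcal/mol apart, inside the count's margin of 2.8 kcal/mol. By the class's median, -8.3 kcal/mol less 1.8 kcal/mol, the estimate for this step is -10.1 kcal/mol: a gap of 1.1 kcal/mol to the computed -9.0 kcal/mol, outside the class's margin of 0.9 kcal/mol; on this step the rule by the count of molecules is the closer of the two.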